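`Cc1ccc([N:1]=[N+:9]=[N-:7])cc1.C[C:4]1=[CH:6]C1`

Bonds to be made: N1-C6 forms and N7-C4 forms. That is all the making there is, and as drawn nothing breaks outright. The partners are the aryl azide `Cc1ccc(N=[N+]=[N-])cc1` and the methylcyclopropene `CC1=CC1`; with labels the step reads `Cc1ccc([N:1]=[N+:9]=[N-:7])cc1.C[C:4]1=[CH:6]C1>>Cc1ccc([N:1]2[N:9]=[N:7][C@@:4]3(C)C[C@@H:6]23)cc1`.

Reading the structures. N1 is the azide nitrogen that carries the tolyl ring, N9 is the middle nitrogen with the formal positive charge, N7 is the terminal nitrogen with the formal negative charge. In the alkene, C4 bears the methyl group and C6 bears a hydrogen. C6-C4 drops to a single bond, and N1-N9 drops to a single bond as well. The product `Cc1ccc([N:1]2[N:9]=[N:7][C@@:4]3(C)C[C@@H:6]23)cc1` has neutral nitrogens and keeps the three-membered carbon ring, now sharing the C6-C4 edge with the new heterocycle. At the saddle point the reacting atoms N1, N9, N7, C4 and C6 form a ring of five atoms.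

The saddle point and the minima on both sides were optimised at B3LYP-D3(BJ)/def2-SVP in the gas phase. Every other level below is a single point on those structures. Note to self on conventions: what follows is electronic energy at B3LYP-D3(BJ)/def2-SVP in the gas phase wherever nothing else is named, with each barrier counted from the separated molecules.

Questions I want answered for later. How high is the barrier at the geometry's own level? What does each of the other levels do to that number, and by how much? What is the share of the dispersion term?

Shifts come ahead of the absolute values. Starting with the dispersion term, at B3LYP-D3(BJ)/def2-SVP, in electronic energy, the D3(BJ) dispersion term lowers the barrier, counted from the separated molecules, by 6.3 kcal/mol. Next, keeping the same method name and changing the basis set, going from B3LYP-D3(BJ)/def2-SVP to B3LYP-D3(BJ)/def2-TZVP//B3LYP-D3(BJ)/def2-SVP, in electronic energy in the gas phase, raises the barrier, counted from the separated molecules, by 3.1 kcal/mol. For the next level in my list, going from B3LYP-D3(BJ)/def2-SVP to M06-2X/def2-TZVP//B3LYP-D3(BJ)/def2-SVP, in electronic energy in the gas phase, raises the barrier, counted from the separated molecules, by 8.1 kcal/mol. For the remaining one, going from B3LYP-D3(BJ)/def2-SVP to PBE0-D3(BJ)/def2-TZVP//B3LYP-D3(BJ)/def2-SVP, in electronic energy in the gas phase, raises the barrier, counted from the separated molecules, by 3.0 kcal/mol.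

Now the barriers themselves, same order. For the geometry's own level the calculation finds a barrier of 10.3 kcal/mol in electronic energy above the separated molecules at B3LYP-D3(BJ)/def2-SVP in the gas phase. With the dispersion term left out there is a barrier of 16.6 kcal/mol in electronic energy above the separated molecules at B3LYP/def2-SVP//B3LYP-D3(BJ)/def2-SVP in the gas phase. The single point in the triple-zeta basis yields a barrier of 13.5 kcal/mol in electronic energy above the separated molecules at B3LYP-D3(BJ)/def2-TZVP//B3LYP-D3(BJ)/def2-SVP in the gas phase. Then comes a barrier of 18.4 kcal/mol in electronic energy above the separated molecules at M06-2X/def2-TZVP//B3LYP-D3(BJ)/def2-SVP in the gas phase. The list of barriers closes with a barrier of 13.3 kcal/mol in electronic energy above the separated molecules at PBE0-D3(BJ)/def2-TZVP//B3LYP-D3(BJ)/def2-SVP in the gas phase.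

Reaction energies, kept apart from the barriers, same order again. How does the product side stand against the separated partners? The computed value to start from is a reaction energy in electronic energy between the separate, relaxed molecules of the two sides at B3LYP-D3(BJ)/def2-SVP in the gas phase that comes to -52.3 kcal/mol. Leaving the dispersion term out, I get a reaction energy in electronic energy between the separate, relaxed molecules of the two sides at B3LYP/def2-SVP//B3LYP-D3(BJ)/def2-SVP in the gas phase that comes to -45.7 kcal/mol. The next single point has a reaction energy in electronic energy between the separate, relaxed molecules of the two sides at B3LYP-D3(BJ)/def2-TZVP//B3LYP-D3(BJ)/def2-SVP in the gas phase that comes to -46.0 kcal/mol. After that stands a reaction energy in electronic energy between the separate, relaxed molecules of the two sides at M06-2X/def2-TZVP//B3LYP-D3(BJ)/def2-SVP in the gas phase that comes to -51.0 kcal/mol. The final entry in these notes is a reaction energy in electronic energy between the separate, relaxed molecules of the two sides at PBE0-D3(BJ)/def2-TZVP//B3LYP-D3(BJ)/def2-SVP in the gas phase that comes to -55.7 kcal/mol.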